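At the reacting atoms of `Brc1ccc([CH2:9][OH:8])cc1`, C9 is a benzylic carbon: it bears the aryl ring, with bromine para to it, plus the hydroxyl oxygen O8, H9 and one further hydrogen, and O8 bears H8. The partner, formaldehyde, `[CH2:4]=[O:2]`, has C4 doubly bonded to O2, with two hydrogens on C4 and none on O2. Drawn on the right are `Brc1ccc([CH:9]=[O:8])cc1` and `[OH:2][CH3:4]`. The step drawn here, read from left to right, is an uncatalysed transfer of two hydrogens from an alcohol to a carbonyl group.

Two bonds break and two form, and each hydrogen has its own pair. On the carbon side, H9-C9 breaks and H9-C4 forms. On the oxygen side, O8-H8 breaks and H8-O2 forms. H9 thus passes from carbon to carbon, and H8 passes from oxygen to oxygen. C9-O8 rises to a double bond, which gives the aldehyde, with C9 now bearing the ring, O8 and a single hydrogen. C4-O2 drops to a single bond, which gives methanol, with C4 now bearing three hydrogens and O2 bearing the former H8.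

One level throughout, B3LYP-D3(BJ)/def2-SVP, gas phase, geometries and harmonic frequencies included; in this class two molecules meet at the saddle point; each barrier is taken from the separated molecules. A barrier with zero-point energy is the electronic barrier plus the change in the energy that vibrations retain at absolute zero. This step's barrier: 15.1 kcal/mol in electronic energy, 13.0 kcal/mol with zero-point energy; the correction is -2.1 kcal/mol. -2.4 kcal/mol is the median correction over 131 of the class's steps, and -2.9 kcal/mol to -2.0 kcal/mol holds four in five of them; the step told here lies inside that range. The rule to carry over: electronic barrier less 2.4 kcal/mol gives the barrier with zero-point energy, within 0.5 kcal/mol for at least four in five counted steps. Here: 12.7 kcal/mol with the median correction, 13.0 kcal/mol by the calculation: 0.3 kcal/mol apart, inside the margin. With the geometries unchanged, a better level, ωB97M-V/def2-TZVP, gives this step an electronic barrier of 24.4 kcal/mol.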